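Read from `[H]/[N:3]=[C:9](/[C:6](N)=[N:5]/N)[NH:8]O>>N[N:5]([C:6](N)=[C:9]=[NH:3])[NH:8]O`, the bond to be made is N8-N5 and the bond to be broken is N8-C9. What changes in this step is this: a nitrogen-nitrogen bond forms, a carbon-nitrogen bond breaks, a carbon-carbon single bond becomes a double bond and a carbon-nitrogen double bond becomes a single bond; the class of this step holds steps that start from one molecule, taken from a public data set and computed anew, that share one pattern of such changes with it. Membership goes by the changing bonds and by which of them share an atom, not by what else the molecule bears; the largest member has 9 non-hydrogen atoms. The reactant is an open chain built on two carbons, C9 and C6, joined by a single bond. C9 is double-bonded to N3, which carries one hydrogen, and single-bonded to N8. N8 bears one hydrogen and a hydroxyl group. C6 bears an amino group and is double-bonded to N5, and N5 bears a second amino group. The two nitrogens that become partners, N8 and N5, stand on neighbouring carbons, so the new bond joins the ends of the chain N8, C9, C6, N5, three bonds long as drawn. At the saddle point four of the five labelled atoms, N8, C9, C6 and N5, form a ring, and N3 lies outside it. C9-C6 rises to a double bond and C6-N5 drops to a single bond. New in the product are the nitrogen-nitrogen link and the carbon-carbon double bond: N5 now bears three single bonds, to C6, to N8 and to its amino group, and C9 now bears two double bonds, to C6 and to N3, in a cumulated chain. B3LYP-D3(BJ)/def2-SVP for energies, geometries and harmonic frequencies alike, an ideal gas at 298.15 K and 1 atm; in this class one molecule passes through the saddle point, and barriers count from the minimum at the reactant end of the path. From electronic to Gibbs free energy a barrier adds three changes: zero-point energy, thermal enthalpy, and entropy times minus the temperature. For this step the calculation gives 91.0 kcal/mol in electronic energy and 88.5 kcal/mol in free energy: its correction is -2.5 kcal/mol. 56 steps of the class are counted: their median correction is -1.5 kcal/mol, and four of five run from -2.5 kcal/mol to -0.6 kcal/mol; this step's correction lies at the lower end of that range. For a further step of the class: its electronic barrier less 1.5 kcal/mol, margin 1.0 kcal/mol: enough in at least four of five counted steps. Applied here the rule yields 89.5 kcal/mol, the calculation 88.5 kcal/mol; that leaves 1.0 kcal/mol, which is inside the margin.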